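`Fc1cccc([C:5]#[N+:1][O-:8])c1.FC(F)(F)[C:4]#[CH:6]>>Fc1cccc(-[c:5]2[n:1][o:8][c:4](C(F)(F)F)[cH:6]2)c1`

`Fc1cccc([C:5]#[N+:1][O-:8])c1.CO[C:4]#[CH:6]>>CO[c:4]1[o:8][n:1][c:5](-c2cccc(F)c2)[cH:6]1`

The pair shown is made of two reactions of a single class: each time, from left to right as drawn, a 1,3-dipolar cycloaddition of a nitrile oxide to an alkyne.

Both the trifluoromethyl member and the methoxy member start from the same nitrile oxide, `Fc1cccc([C:5]#[N+:1][O-:8])c1`: a fluorinated benzene ring carries C5, C5 is triple-bonded to N1, and N1 carries O8, with a formal plus charge on N1 and a formal minus charge on O8. Its partner on the left-hand side is a terminal alkyne each time, with the triple bond C6-C4 and a hydrogen on C6: `FC(F)(F)[C:4]#[CH:6]` in the trifluoromethyl member, `CO[C:4]#[CH:6]` in the methoxy member. The right-hand side holds a single molecule, `Fc1cccc(-[c:5]2[n:1][o:8][c:4](C(F)(F)F)[cH:6]2)c1` for the trifluoromethyl member and `CO[c:4]1[o:8][n:1][c:5](-c2cccc(F)c2)[cH:6]1` for the methoxy member: a five-membered ring of C5, N1, O8, C4 and C6, and the formal charges are gone. Two new bonds close that ring, C5-C6 and O8-C4, the same two in both members. No connection between atoms is lost: C5-N1 and C6-C4, triple on the left-hand side, are drawn as double bonds in the ring.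

The one group that changes is the substituent on C4. In the trifluoromethyl member it is a carbon bearing three fluorines, in the methoxy member an oxygen bearing a methyl group, and that carbon or oxygen is bonded straight to C4. On the left-hand side the group sits on the alkyne carbon that has no hydrogen, on the right-hand side on the ring carbon bonded to O8: on each side directly on an atom whose bonds change.

Which member has the lower, that is the more negative, reaction energy is said only for differences above 1.0 kcal/mol; the level B3LYP-D3(BJ)/def2-SVP and electronic energy are common to the four reaction energies; the structures of reactants and products were optimised once, in the gas phase, and both media use them; either member's reaction energy is a difference between the separate, relaxed molecules of the two sides: right-hand side less left-hand side.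

The trifluoromethyl member has a reaction energy of -83.5 kcal/mol in the gas phase, the methoxy member one of -91.0 kcal/mol: a difference of 7.5 kcal/mol, and the methoxy member lies lower.

In a conductor-like polarizable continuum model of acetonitrile, -81.5 kcal/mol is computed as the reaction energy of the trifluoromethyl member, -88.8 kcal/mol as that of the methoxy member; the difference comes to 7.3 kcal/mol, and the lower value belongs to the methoxy member.

Run the methoxy member's reaction forwards and the trifluoromethyl member's backwards, on paper: the energy of that exchange is the methoxy member's reaction energy less the trifluoromethyl member's.

The step from the gas phase to the conductor-like model of acetonitrile changes the reaction energy of the trifluoromethyl member by +2.0 kcal/mol and that of the methoxy member by +2.2 kcal/mol; the difference was -7.5 kcal/mol and becomes -7.3 kcal/mol: a change of 0.2 kcal/mol.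

The count for this class covers 245 pairs built from 172 reactions: a pair's difference changes by a median of 0.4 kcal/mol, against 2.1 kcal/mol for a reaction energy alone, both as sizes; in eight pairs out of ten the change is 0.9 kcal/mol or less; a lower member can be named in the gas phase in 156 pairs: in the conductor-like model of acetonitrile the same member is lower in 139, the other in none, and the call is too close in 17; this pair was itself counted for the class.

Looking ahead to the next pair of this class, take the difference in the conductor-like model of acetonitrile to be its value in the gas phase: within 0.9 kcal/mol of that value eight times out of ten; the lower member stays the lower in 139 of 156 pairs that can be ranked; one reaction energy alone shifts by 2.1 kcal/mol in the median, at least double the 0.4 kcal/mol of a difference; the counts compare one setting with the other and give no verdict on the continuum model.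

This pair's own difference changes by 0.2 kcal/mol between the two settings, within the rule's 0.9 kcal/mol; in the gas phase as in the conductor-like model of acetonitrile, the lower reaction energy belongs to the methoxy member.

How often such an estimate holds was counted on some computed cases of the class; for further cases it may hold less often.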